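At the reactant end of the path there are two molecules, the nitrile sulfide `CCC[C:5]#[N+:6][S-:1]` and the alkene `CNC(=O)[CH:7]=[CH2:9]`. In the nitrile sulfide, a chain of three atoms runs from C5 through N6 to S1: C5 carries a propyl group and is triple-bonded to N6, N6 bears a formal positive charge and S1 a formal negative charge. In the alkene, C7 and C9 share a double bond; C7 carries an amide group whose nitrogen bears a methyl group, and C9 is a methylene end. The reaction as drawn is `CCC[C:5]#[N+:6][S-:1].CNC(=O)[CH:7]=[CH2:9]>>CCC[C:5]1=[N:6][S:1][CH2:9][C@H:7]1C(=O)NC`. Reading the product by its labels, C5 is bonded to C7 and S1 to C9, so the atoms C5, N6, S1, C9 and C7 make up a five-membered ring, and the formal charges are gone. Both ends of the three-atom chain, C5 and S1, take up a new partner from the alkene. Two bonds form, C5-C7 and S1-C9. C7-C9 drops to a single bond, and C5-N6 goes from triple to double, the one double bond of the ring. The propyl group and the amide group appear unchanged on both sides of the arrow.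

As drawn, from left to right, this step is a 1,3-dipolar cycloaddition of a nitrile sulfide to an alkene.

Two quantities describe each new bond along the path: its length and its bond order. Here the charges are IAO charges and the bond orders are of Wiberg's kind, in the IAO basis. Three things are open. Where on the path does the transition state lie? How high is it? And do C5-C7 and S1-C9 change together or one after the other?

Energies are needed from here on. Throughout, barriers are counted from the complex of the two partners; unless something else is named they are given in electronic energy, in the gas phase, at B3LYP-D3(BJ)/def2-SVP. The atoms to watch are the pairs that the drawn product joins, C5 with C7 and S1 with C9. 2% into the stretch of the path in which the bonds change, the electronic energy at B3LYP-D3(BJ)/def2-SVP in the gas phase stands at 4.0 kcal/mol above the complex of the two partners; C5-C7 is 2.74 Å long (bond order 0.04), S1-C9 is 2.98 Å long (0.08).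

The next place to look is the top of the energy profile, the transition state. The transition state lies at 42% of the stretch of the path in which the bonds change. Judged by how far the bond changes have come, the transition state is early. How high is that top? The calculation gives a barrier in electronic energy above the complex of the two partners at B3LYP-D3(BJ)/def2-SVP in the gas phase that comes to 10.1 kcal/mol. Beside it stands a barrier in electronic energy above the complex of the two partners at ωB97M-V/def2-TZVP//B3LYP-D3(BJ)/def2-SVP in the gas phase that comes to 12.5 kcal/mol.

At the saddle point, which of the two new bonds has come further? S1-C9 and C5-C7 are about equally far along at the transition state. And where does each bond reach its midpoint over the whole stretch? C5-C7 is half changed at 56% of the stretch of the path in which the bonds change, and S1-C9 is half changed at 55% of that stretch. Along the path the bonds change in one stage.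

Beyond the saddle point, the same two contacts are the ones to read.
76% into the stretch of the path in which the bonds change, the electronic energy at B3LYP-D3(BJ)/def2-SVP in the gas phase stands at 6.5 kcal/mol below the complex of the two partners; C5-C7 is 1.77 Å long (bond order 0.78), S1-C9 is 2.33 Å long (0.75). At 76% of that stretch the path is not yet at its end: the energy there lies 25.5 kcal/mol above the minimum at the product end of the path. The path as a whole has a reaction energy of -32.0 kcal/mol in electronic energy between the minima at the two ends of the path at B3LYP-D3(BJ)/def2-SVP in the gas phase. B3LYP-D3(BJ)/def2-SVP puts this step's reaction energy too high: on the same geometries ωB97M-V/def2-TZVP gives -40.3 kcal/mol.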